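Bonds to account for in `COc1cccc(-c2cc[c:9](-[c:1]3[n:8][o:2][c:3](=O)[o:4]3)cn2)c1>>COc1cccc(-c2cc[c:9]([N:8]=[C:1]=[O:4])cn2)c1.O=[C:3]=[O:2]`: C9-N8 forms, and C9-C1, N8-O2 and C3-O4 break. The step drawn here, read from left to right, is a loss of carbon dioxide from a dioxazolone to an isocyanate (the Lossen type).

Start with the reactant, `COc1cccc(-c2ccc(-c3noc(=O)o3)cn2)c1`, which is three rings in a chain. Reading the drawing from the left, there is a phenyl ring with a methoxy group, then a pyridine, then the dioxazolone. The methoxy group stands meta to the bond joining the phenyl ring to the pyridine. The pyridine is a six-membered ring with one ring nitrogen, and the phenyl ring is attached to a carbon next to that nitrogen. The dioxazolone is a five-membered ring of two carbons, two oxygens and one nitrogen.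

Now the labels. C1 is the ring carbon that carries the pyridine, through C9, and its ring neighbours are N8 and O4. N8 is double bonded to C1 as drawn and has O2 as its other neighbour. O2 is bonded to C3, and C3 closes the ring through O4. C3 also bears a carbonyl oxygen with no label, which gives C3 three oxygens. C9 is the pyridine carbon para to the carbon bearing the phenyl ring. Both ring neighbours of C9 carry a hydrogen, and one of them is bonded to the ring nitrogen.

Product side. The isocyanate `COc1cccc(-c2cc[c:9]([N:8]=[C:1]=[O:4])cn2)c1` has the chain C9, N8, C1, O4. C9 now carries N8 directly, and C1-O4 rises to a double bond. N8 and C1 are double bonded here as well. The pyridine, the phenyl ring and the methoxy group appear unchanged in the drawing. The other fragment, `O=[C:3]=[O:2]`, is carbon dioxide: C3 with O2 and the carbonyl oxygen, where O2-C3 rises to a double bond.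

Bookkeeping for later: one bond forms and three break. N8-O2 and C3-O4 lie in the dioxazolone ring, and C9-C1 lies outside it. C1 and N8 are directly bonded in the reactant, so C9 moves by one atom. The path was followed from the saddle point down to both ends. How far along it does the saddle point lie?

Counted from the minimum at the reactant end of the path, the energies are electronic, at B3LYP-D3(BJ)/def2-SVP in the gas phase; how far a bond has come is measured by the share made of its change in Wiberg bond order from end to end of the path. The barrier comes to 41.5 kcal/mol, the reaction energy to -46.0 kcal/mol. At the saddle point C9-N8 measures 2.14 Å (bond order 0.18), C9-C1 measures 1.52 Å (bond order 0.86), N8-O2 measures 1.94 Å (bond order 0.35) and C3-O4 measures 2.10 Å (bond order 0.21). 45%: so far, on the mean, the four forming and breaking bonds have come at the saddle point; over 65 steps of the class, computed alike, the median is 45%, and the middle eight tenths run from 44% to 46%: this step lies at that median. These steps split at their median reaction energy, -46.0 kcal/mol: the more downhill half has its saddle points at a median of 45%, the other half at 46%: within a point of each other: in this class the two halves do not part; this step is of the more downhill half. From class to class: of the 87 classes computed alike, the third whose median reaction energies are the most downhill (-107.9 kcal/mol to -31.5 kcal/mol) has its classes' saddle points at a median of 27%, the middle third 39%, the third at the uphill end (-9.5 kcal/mol to +39.7 kcal/mol) 51%; this step's class, at -46.0 kcal/mol, is of the first third; for related steps textbooks know this direction, the more downhill the earlier the saddle point, as the Hammond postulate. A next step of this step's class has one point to allow for around the class's median: eight of ten or more of its steps keep within that.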